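`CC(=O)/[CH:5]=[N+:2](\C)[CH2-:7].C[C:8](C)=[CH2:9]`

Notes for later me: two bonds have to be made, C5-C9 and C7-C8, and the reaction as drawn is `CC(=O)/[CH:5]=[N+:2](\C)[CH2-:7].C[C:8](C)=[CH2:9]>>CC(=O)[C@H:5]1[N:2](C)[CH2:7][C:8](C)(C)[CH2:9]1`. C9-C8 drops to a single bond, and so does C5-N2. Reading the drawing, N2 carries the formal plus charge and a methyl group, C7 carries the formal minus charge, and C5 carries the carbonyl side chain. In the alkene, C8 holds two methyl groups and C9 is the methylene end. The product contains one five-membered ring with one nitrogen in it.

As drawn, from left to right, this step is a 1,3-dipolar cycloaddition of an azomethine ylide to an alkene.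

The transition state in the calculation has the acetyl carbonyl group s-cis to the reacting C5-N2 double bond. Open questions: how high does the saddle point stand? How many numbers can carry the name "the barrier" for this one saddle point? And where does the step end up?

Convention for these notes: what follows is electronic energy at ωB97M-V/def2-TZVP on geometries from B3LYP-D3(BJ)/def2-SVP in the gas phase, with each barrier counted from the separated molecules, wherever nothing else is named.

The starting value is a barrier of 7.4 kcal/mol at ωB97M-V/def2-TZVP//B3LYP-D3(BJ)/def2-SVP in the gas phase, in electronic energy, above the separated molecules. Now walk through the kinds of energy one at a time, beginning with zero-point energy. Here the calculation has a barrier of 8.9 kcal/mol at ωB97M-V/def2-TZVP//B3LYP-D3(BJ)/def2-SVP in the gas phase, in electronic energy with zero-point energy, above the separated molecules. As a shift, taken at the geometry level, going from electronic energy to electronic energy with zero-point energy at B3LYP-D3(BJ)/def2-SVP in the gas phase raises the barrier, counted from the separated molecules, by 1.5 kcal/mol.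

Enthalpy is the next stop. The enthalpy of activation is the enthalpy difference between the transition state and the reactants, with zero-point and thermal energy included. For this step that comes to a barrier of 8.3 kcal/mol at ωB97M-V/def2-TZVP//B3LYP-D3(BJ)/def2-SVP in the gas phase, in enthalpy, above the separated molecules. Seen as a shift, going from electronic energy to enthalpy at B3LYP-D3(BJ)/def2-SVP in the gas phase moves the barrier, counted from the separated molecules, by 0.9 kcal/mol: the two values count as about the same.

Then comes free energy, where the same saddle point has a barrier of 21.1 kcal/mol at ωB97M-V/def2-TZVP//B3LYP-D3(BJ)/def2-SVP in the gas phase, in free energy (harmonic, 1 atm), above the separated molecules. The shift for this kind is worth keeping too: going from electronic energy to free energy (harmonic, 1 atm) at B3LYP-D3(BJ)/def2-SVP in the gas phase raises the barrier, counted from the separated molecules, by 13.7 kcal/mol.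

What about the low modes? With their treatment changed, the step shows a barrier of 21.8 kcal/mol at ωB97M-V/def2-TZVP//B3LYP-D3(BJ)/def2-SVP in the gas phase, in free energy (low modes after Grimme, 1 atm), above the separated molecules.

The standard state is the last thing to change. The harmonic treatment now gives a barrier of 19.3 kcal/mol at ωB97M-V/def2-TZVP//B3LYP-D3(BJ)/def2-SVP in the gas phase, in free energy (harmonic, 1 M), above the separated molecules. The low-mode treatment gives a barrier of 19.9 kcal/mol at ωB97M-V/def2-TZVP//B3LYP-D3(BJ)/def2-SVP in the gas phase, in free energy (low modes after Grimme, 1 M), above the separated molecules.

Now the far end of the path, the five-membered ring.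

The step shows a -38.4 kcal/mol reaction energy at B3LYP-D3(BJ)/def2-SVP in the gas phase, in electronic energy, between the minima at the two ends of the path.

The path ends with a -47.7 kcal/mol reaction energy at ωB97M-V/def2-TZVP//B3LYP-D3(BJ)/def2-SVP in the gas phase, in electronic energy, between the minima at the two ends of the path.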